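`C/[C:6](c1c(F)c(F)c(F)c(F)c1F)=[S+:9]\[O-:8].FC(F)(F)[C:1]#[CH:7]`

Notes to self on this step, written so I can rebuild it from the structures later. Two bonds have to form: C6-C1 and O8-C7. In the drawing nothing breaks outright. What the drawing does show is C6-S9 going from double on the left to single on the right, and C1-C7 going from triple on the left to double on the right.

The reaction as drawn: `C/[C:6](c1c(F)c(F)c(F)c(F)c1F)=[S+:9]\[O-:8].FC(F)(F)[C:1]#[CH:7]>>C[C@@:6]1(c2c(F)c(F)c(F)c(F)c2F)[S:9][O:8][CH:7]=[C:1]1C(F)(F)F`

As drawn, from left to right, this step is a 1,3-dipolar cycloaddition of a sulfine (a thiocarbonyl oxide) to an alkyne.

Reading the left side first. C6 carries a methyl group and a pentafluorophenyl ring and is double-bonded to S9, and S9 carries O8. The formal charges are plus on S9 and minus on O8. The three atoms C6, S9 and O8 make a chain, with C6 and O8 as its two ends and S9 in the middle. In the alkyne, C1 carries the trifluoromethyl group and C7 carries the hydrogen.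

Now the right side. C6, S9, O8, C7 and C1 make a five-membered ring. C6 keeps its methyl group and its pentafluorophenyl ring, and S9 stays bonded to both O8 and C6. The carbon with the trifluoromethyl group is the one joined to C6, and the carbon with the hydrogen is the one joined to O8.

Numbers start here, so the conventions go down once. Energies are given in electronic energy at B3LYP-D3(BJ)/def2-SVP in the gas phase, unless something else is named, and a barrier is counted from the complex of the two partners. Also, by bond order is meant the Wiberg bond order in the IAO basis, by charge the IAO charge.

The atoms to watch along the path are C6 with C1, and O8 with C7. In the calculation, 2% into the stretch of the path in which the bonds change, the electronic energy at B3LYP-D3(BJ)/def2-SVP in the gas phase stands at 9.5 kcal/mol above the complex of the two partners; C6-C1 is 2.74 Å long (bond order 0.04), O8-C7 is 2.43 Å long (0.08).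

Where does the transition state lie? The transition state comes at 37% of the stretch of the path in which the bonds change.

How high is the climb to it? The climb comes out as a barrier in electronic energy above the complex of the two partners at B3LYP-D3(BJ)/def2-SVP in the gas phase that comes to 18.4 kcal/mol. Right beside it stands a barrier in electronic energy above the complex of the two partners at ωB97M-V/def2-TZVP//B3LYP-D3(BJ)/def2-SVP in the gas phase that comes to 26.3 kcal/mol.

How far have the two forming bonds come at that saddle point, counted as a pair? The two forming bonds have made 29% of their change in bond order at the transition state, on average: by that measure (under 40% early, over 60% late) it is early; where it lies on the way, in per cent of the stretch, is another measure. The path has a single stage.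

Next stop, same four atoms: C6, C1, O8 and C7. On the computed path, 51% into the stretch of the path in which the bonds change, the electronic energy at B3LYP-D3(BJ)/def2-SVP in the gas phase stands at 14.7 kcal/mol above the complex of the two partners; C6-C1 is 2.24 Å long (bond order 0.44), O8-C7 is 1.81 Å long (0.61).

At 51% of that stretch the path is not yet at its end: the energy there lies 69.9 kcal/mol above the minimum at the product end of the path. The calculation gives a reaction energy in electronic energy between the minima at the two ends of the path at B3LYP-D3(BJ)/def2-SVP in the gas phase that comes to -55.2 kcal/mol. A basis as small as def2-SVP describes oxidised sulfur poorly. This step's reaction energy is better taken from ωB97M-V/def2-TZVP, which on the same geometries gives -47.4 kcal/mol.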